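The forecaster's first thought on seeing the structures was that the three nitrogens would add across the triple bond in a single event. To put names on things: partner A is `N#CC[N:9]=[N+:4]=[N-:5]`, which bears N4, N5 and N9, and partner B is `[CH:3]#[C:1]CC`, which bears C1 and C3. As drawn, the product `CC[c:1]1[cH:3][n:5][n:4][n:9]1CC#N` is a five-membered ring holding three nitrogens and two carbons. N9 carries the cyanomethyl group, C1 carries the ethyl group, and C3 carries only a hydrogen. Two new bonds are needed to get there: N9-C1 forms and N5-C3 forms.

On the barrier, the forecaster reasoned that both partners would have to bend out of their straight-line shapes before any payoff from the new ring arrived. It thought the cyano group would pull the azide's orbitals down and so help a little. The forecaster also argued that this orientation would put the cyanomethyl and ethyl groups side by side on the new ring, and that this would push the barrier back up somewhat. On the distances, the forecaster expected the contact between the end nitrogen and the carbon with only a hydrogen to be the tighter of the two, and expected the contact between the two substituted atoms to be stretched by the neighbouring groups. On the look of the transition state, the forecaster judged that both contacts would sit between ring-bond length and mere contact distance, with the partners only partly bent, and it concluded that the saddle point should be central.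

Now to what the calculation has to say, beginning with geometry. The path runs in one stage, and the reacting atoms form a ring of five atoms at the saddle point, which has a single imaginary frequency of 408i cm-1. The substituted ends come into view with N9-C1 at 2.25 Å at the transition state. The forecast of 2.30 Å for N9-C1 is 0.05 Å longer than the calculated value and counts as a hit. For scale, the finished ring has N9-C1 at 1.37 Å at the product end of the path. At the other pair of atoms the optimised structure has N5-C3 at 2.14 Å at the transition state. Regarding that second contact, the forecast of 2.15 Å for N5-C3 is 0.01 Å longer than the calculated value and counts as a hit. The ring bond it becomes is N5-C3 at 1.36 Å at the product end of the path.

Distances say where the atoms are; how much bonding there is between them is a separate question. A word on definitions: charges are IAO charges and bond orders are Wiberg bond orders in the IAO basis, at B3LYP-D3(BJ)/def2-SVP. By that measure, N9-C1 has made 19% of its change in bond order at the transition state, and N5-C3 has made 24% of its change in bond order. The bonds already present in the two partners can be checked the same way: the azide shows a bond order of 1.42 for N9-N4 and a bond order of 2.13 for N4-N5, and the alkyne keeps a bond order of 2.54 for C1-C3. Over both new bonds, the two forming bonds have made 21% of their change in bond order on average. As to where on the path the saddle point sits, the blind forecast that the transition state would be central does not hold: the transition state is early.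

How much electron density moves between the two molecules on the way up? In the computed charges, partner A has taken up 0.06 e of charge at the transition state.

That leaves the energies, the part a synthetic chemist usually asks about first. The convention is this: unless something else is named, an energy here is an electronic energy at ωB97M-V/def2-TZVP on geometries from B3LYP-D3(BJ)/def2-SVP in the gas phase, and a barrier is counted from the complex of the two partners. The reaction as a whole comes with a -70.8 kcal/mol reaction energy in electronic energy between the minima at the two ends of the path at ωB97M-V/def2-TZVP//B3LYP-D3(BJ)/def2-SVP in the gas phase. The height of the climb depends on the functional used, and I find it worth seeing the spread. On the geometry method itself one gets a barrier of 17.6 kcal/mol in electronic energy above the complex of the two partners at B3LYP-D3(BJ)/def2-SVP in the gas phase. A different functional with a triple-zeta basis returns a barrier of 24.5 kcal/mol in electronic energy above the complex of the two partners at M06-2X/def2-TZVP//B3LYP-D3(BJ)/def2-SVP in the gas phase. The reference method of this text yields a barrier of 22.1 kcal/mol in electronic energy above the complex of the two partners at ωB97M-V/def2-TZVP//B3LYP-D3(BJ)/def2-SVP in the gas phase. The blind forecast of 28.0 kcal/mol for the barrier in electronic energy above the complex of the two partners at ωB97M-V/def2-TZVP//B3LYP-D3(BJ)/def2-SVP in the gas phase lies 5.9 kcal/mol over the calculated value.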